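How close can someone come to the barrier and the transition state of this step with nothing but the drawn structures?

Let us begin with what the forecaster could see, and what not. It saw the reaction as drawn, `CC(=O)/[CH:3]=[N+:7](\C)[CH2-:9].CN(C)[CH:2]=[CH2:8]>>CC(=O)[C@H:3]1[N:7](C)[CH2:9][C@H:2](N(C)C)[CH2:8]1`, and the bonds that change. Every number of the calculation stayed hidden from it.

As drawn, from left to right, this step is a 1,3-dipolar cycloaddition of an azomethine ylide to an alkene.

Partner A is `[CH2-:9]/[N+:7](C)=[CH:3]/C(C)=O`, which bears C3, N7 and C9, and partner B is `[CH2:8]=[CH:2]N(C)C`, which bears C2 and C8.

Read the structures with me. In partner A, C3 carries an acetyl group and is joined by a double bond to N7, and N7 also bears a methyl group and C9. In partner B, C2 carries a dimethylamino group and is joined by a double bond to C8. Two bonds form, C3-C8 and C9-C2, while C8-C2 and C3-N7 each drop to a single bond. The product holds a five-membered ring with one nitrogen in it.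

Here is how the forecaster went on from there. The forecaster reasoned that the acetyl group would make partner A an electron-poor dipole with its largest orbital lobe on C3, though it was probably mistaken about the lobe, since the accepting orbital, the LUMO, should be largest on C9. It reasoned that the dimethylamino group would push electron density into partner B and make C8 strongly nucleophilic. The forecaster concluded that C3-C8 should be the dominant interaction. It expected that bond to be the short one at the transition state. C9-C2 should be clearly longer at that point, since it would have to reach the amine-bearing carbon. The forecaster judged the two partners well matched and inferred its barrier from that match. It concluded that the transition state should come early, with a strongly exothermic ring closure still to come.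

Now the calculation. Its saddle point is exo, with the acetyl carbonyl group s-cis to the C3-N7 double bond, and it has a single imaginary frequency of 432i cm-1. Look at the bond from C3 to C8: the optimised structure has C3-C8 at 2.31 Å at the transition state. The forecast of 2.22 Å for C3-C8 came out 0.09 Å too short, which counts as a hit. For the other new bond, the structure shows C9-C2 at 2.26 Å. The forecast of 2.80 Å for C9-C2 came out 0.54 Å too long. For scale, compare C3-C8 at 1.56 Å at the product end of the path and C9-C2 at 1.57 Å. Now the motion across the saddle point: of the stretching of the two forming bonds in the imaginary mode, C3-C8 makes up 43%, and of the stretching of the two forming bonds in the imaginary mode, C9-C2 makes up 57%.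

Next, a convention: bond orders are Wiberg bond orders in the IAO basis and charges are IAO charges, at B3LYP-D3(BJ)/def2-SVP. The saddle point holds a bond order of 0.33 for C3-C8 at the transition state and a bond order of 0.37 for C9-C2. Of the bonds already present, the same structure has a bond order of 1.46 for C8-C2 and a bond order of 1.29 for C9-N7. In terms of progress, C3-C8 has covered 34% of the way to its product bond order, and C9-C2 has covered 39% of the way to its product bond order. The two forming bonds have made 36% of their change in bond order on average, and the calculation reports a synchronicity of 0.94 at the transition state. C9-C2 and C3-C8 are about equally far along at the transition state, and the path has a single stage. The blind forecast that the transition state would be early holds: the transition state is early.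

What about the orbitals of the two partners? Partner A has the HOMO of partner A at -5.2 eV at B3LYP-D3(BJ)/def2-SVP and the LUMO of partner A at -1.5 eV at B3LYP-D3(BJ)/def2-SVP. Partner B has the HOMO of partner B at -5.3 eV at B3LYP-D3(BJ)/def2-SVP and the LUMO of partner B at 1.1 eV at B3LYP-D3(BJ)/def2-SVP. The gap from the HOMO of partner A to the LUMO of partner B at B3LYP-D3(BJ)/def2-SVP, 6.3 eV, is larger than the gap from the HOMO of partner B to the LUMO of partner A at B3LYP-D3(BJ)/def2-SVP, 3.8 eV.

Now to the energies: unless something else is named, barriers are counted from the complex of the two partners and given in electronic energy, in the gas phase, at B3LYP-D3(BJ)/def2-TZVP//B3LYP-D3(BJ)/def2-SVP. The step as a whole comes with a -26.6 kcal/mol reaction energy at B3LYP-D3(BJ)/def2-TZVP//B3LYP-D3(BJ)/def2-SVP in the gas phase, in electronic energy, between the minima at the two ends of the path. Start from the separated molecules and the shapes the partners take on: the 14.7 kcal/mol of electronic energy to distort partner A, the 9.9 kcal/mol of electronic energy to distort partner B and the electronic interaction energy of -17.3 kcal/mol between them add up to the barrier of 7.3 kcal/mol in electronic energy above the separated molecules at B3LYP-D3(BJ)/def2-SVP in the gas phase. Then the continuum models: going from the gas phase to the SMD (solvation model based on density) continuum model of acetonitrile at B3LYP-D3(BJ)/def2-SVP, in electronic energy, raises the barrier, counted from the separated molecules, by 2.9 kcal/mol. For the other solvent, going from the gas phase to the SMD (solvation model based on density) continuum model of toluene at B3LYP-D3(BJ)/def2-SVP, in electronic energy, raises the barrier, counted from the separated molecules, by 1.9 kcal/mol. Finally the height you asked about: the calculation gives a barrier of 16.3 kcal/mol at B3LYP-D3(BJ)/def2-TZVP//B3LYP-D3(BJ)/def2-SVP in the gas phase, in electronic energy, above the complex of the two partners. The blind forecast of 9.0 kcal/mol for the barrier in electronic energy above the complex of the two partners at B3LYP-D3(BJ)/def2-TZVP//B3LYP-D3(BJ)/def2-SVP in the gas phase came out 7.3 kcal/mol too low. With the geometries unchanged, a better level, ωB97M-V/def2-TZVP, gives this step a reaction energy of -42.3 kcal/mol.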